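The question is what separates the chair path from the boat path in the rearrangement `C[C:1](=[CH2:2])[O:4][CH2:3]/[CH:8]=[CH:7]/c1ccccn1>>C[C:1]([CH2:2][C@@H:7](c1ccccn1)[CH:8]=[CH2:3])=[O:4]`, and how high each barrier is.

The bonds change in a ring of six atoms: C1, C2, C7, C8, C3 and O4. In the reactant `C[C:1](=[CH2:2])[O:4][CH2:3]/[CH:8]=[CH:7]/c1ccccn1` these atoms form an open chain: C2 is doubly bonded to C1, C1 is joined to O4, O4 to C3 and C3 to C8, and C8 is doubly bonded to C7. C1 carries a methyl group, and C7 carries the pyridine ring, attached through the ring carbon next to nitrogen. The two ends of the chain, C2 and C7, are the atoms that meet.

Reading the product off the drawing, C2-C7 forms and O4-C3 breaks. C1-O4 rises to a double bond and C3-C8 rises to a double bond, while C2-C1 drops to a single bond and C8-C7 drops to a single bond. C7 becomes a stereocentre bearing the pyridine ring, a vinyl group made of C8 and C3, one hydrogen, and C2, the methylene beside the ketone carbon C1.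

Both paths make and break these same bonds, from the same reactant. They differ by name: in one the six atoms take the chair shape at the transition state, in the other the boat shape. The chair path ends at `[CH2:3]=[CH:8][C@@H:7]([CH2:2][C:1](C)=[O:4])c1ccccn1` and the boat path at `[CH2:3]=[CH:8][C@H:7]([CH2:2][C:1](C)=[O:4])c1ccccn1`, two structures whose drawings differ in the configuration at C7 alone. These are mirror images, and the hand drawn is arbitrary: the reactant is achiral, so each path gives both enantiomers.

Bond orders are Wiberg bond orders in the IAO basis and charges are IAO charges, at B3LYP-D3(BJ)/def2-SVP. Three questions are open. How far has each changing bond come at each transition state? What barrier does each path have? And which measure of geometry goes along with the barrier in this pair?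

Take the chair path. Its optimised structure has 2.37 Å for C2-C7 and 1.96 Å for O4-C3 at the chair transition state. C2 and C7 are the atoms of the bond that forms, O4 and C3 those of the bond that breaks. Which of the two has come further? At the chair transition state, O4-C3 is further along than C2-C7.

The boat path has its own saddle point, with 2.45 Å for C2-C7 and 2.00 Å for O4-C3 at the boat transition state. The same question applies there, and in the calculation O4-C3 is further along than C2-C7 at the boat transition state. Where does each transition state stand along its path? The transition state is central in both paths.

Now the energies. Unless something else is named, an energy here is an electronic energy at ωB97M-V/def2-TZVP on geometries from B3LYP-D3(BJ)/def2-SVP in the gas phase, and a barrier is counted from the reactant at its lowest located minimum. In the calculation, going from the chair path to the boat path raises the barrier in electronic energy above the reactant at its lowest located minimum at ωB97M-V/def2-TZVP//B3LYP-D3(BJ)/def2-SVP in the gas phase by 2.9 kcal/mol, from 33.4 kcal/mol to 36.3 kcal/mol. On these barriers, the chair path is favoured over the boat path, of the paths computed.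

A second pair of barriers stands beside these in the calculation, and the barrier in electronic energy above the reactant at its lowest located minimum at B3LYP-D3(BJ)/def2-SVP in the gas phase on the chair path, 28.0 kcal/mol, is lower than that on the boat path, 29.7 kcal/mol. Both drawn products hold the same set of bonds, and the computed result is that the reaction energy in electronic energy between the separate, relaxed molecules of the two sides at ωB97M-V/def2-TZVP//B3LYP-D3(BJ)/def2-SVP in the gas phase on the chair path, -17.7 kcal/mol, and that on the boat path, -17.7 kcal/mol, are about the same.

What then sets the two transition states apart? Turning to the charges, the two paths are about the same in the charge on C2, the charge on O4, the charge on C3 and the charge on C7, all at the transition state. Next come the lengths of the two bonds that form and break. For O4-C3, O4-C3 at the boat transition state, 2.00 Å, is longer than that bond at the chair transition state, 1.96 Å. For C2-C7, C2-C7 at the chair transition state, 2.37 Å, is shorter than that bond at the boat transition state, 2.45 Å. Does the barrier go along with the C2-C7 distance at the transition state?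

In this pair the lower barrier in electronic energy above the reactant at its lowest located minimum at ωB97M-V/def2-TZVP//B3LYP-D3(BJ)/def2-SVP in the gas phase goes with the shorter C2-C7 distance at the transition state.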